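Question: how high is the barrier for the addition of `CC=[N+]=[N-]` to `C=CN(C)C`, and on what does the quoted number depend?

Start from the structures as drawn. In `C[CH:9]=[N+:8]=[N-:1]` the carbon C9 bears a methyl group and a hydrogen and is joined to N8, which carries the formal positive charge; the terminal N1 carries the negative one. In `CN(C)[CH:2]=[CH2:7]` the carbon C2 bears the dimethylamino group, and C7 is an unsubstituted methylene end. The product `CN(C)[C@@H:2]1[N:1]=[N:8][C@@H:9](C)[CH2:7]1` is a five-membered ring. To reach it, C9-C7 forms and N1-C2 forms, while C7-C2 drops to a single bond and C9-N8 drops to a single bond.

The forecaster reasoned that the amino group would push electron density onto the methylene end and, mistakenly, that the diazo carbon would act as the electrophilic terminus toward it, whereas in a diazo compound the carbon is the nucleophilic end. It thought this supposed interaction favourable but limited, since the forecaster judged the dipole fairly stable and mistakenly expected a cost for bringing two substituted termini close, though each new bond in fact joins a substituted end to an unsubstituted one. A barrier somewhat below that of an unactivated alkene was therefore expected. For the reaction energy the forecaster argued that trading two pi bonds for two sigma bonds should release much energy, and that the lost conjugation of both partners and the retained azo linkage should temper the gain.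

Now the convention: energies are given in electronic energy at ωB97M-V/def2-TZVP//B3LYP-D3(BJ)/def2-SVP in the gas phase, unless something else is named, and a barrier is counted from the separated molecules. In that convention the saddle point stands at a 17.8 kcal/mol barrier in electronic energy above the separated molecules at ωB97M-V/def2-TZVP//B3LYP-D3(BJ)/def2-SVP in the gas phase. On the height of the saddle point, the blind forecast of 13.0 kcal/mol for the barrier in electronic energy above the separated molecules at ωB97M-V/def2-TZVP//B3LYP-D3(BJ)/def2-SVP in the gas phase came out 4.8 kcal/mol too low. Across the whole step the calculation finds a reaction energy in electronic energy between the separate, relaxed molecules of the two sides at ωB97M-V/def2-TZVP//B3LYP-D3(BJ)/def2-SVP in the gas phase that comes to -38.1 kcal/mol. The blind forecast of -36.0 kcal/mol for the reaction energy in electronic energy between the separate, relaxed molecules of the two sides at ωB97M-V/def2-TZVP//B3LYP-D3(BJ)/def2-SVP in the gas phase came out 2.1 kcal/mol too high.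

Next, the starting point of the count. The two molecules can meet in a complex ahead of the saddle point, and the same saddle point then appears as a 21.2 kcal/mol barrier in electronic energy above the complex of the two partners at ωB97M-V/def2-TZVP//B3LYP-D3(BJ)/def2-SVP in the gas phase. With the geometry's own method, counted from the complex of the two partners the barrier in electronic energy at B3LYP-D3(BJ)/def2-SVP in the gas phase is 5.2 kcal/mol higher than counted from the separated molecules. The depth of the complex is no sharp number here: in a double-zeta basis close partners borrow each other's basis functions, and that lowers both the complex and the transition state by a few kcal/mol against the separated molecules.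

Last, the level of theory on fixed geometries: keeping the structures of the saddle point and of the minima on both sides as B3LYP-D3(BJ)/def2-SVP gave them, the barrier in electronic energy above the separated molecules in the gas phase is 13.5 kcal/mol at B3LYP-D3(BJ)/def2-SVP, 11.4 kcal/mol at B3LYP-D3(BJ)/6-31G(d), 15.6 kcal/mol at B3LYP-D3(BJ)/def2-TZVP, 15.4 kcal/mol at M06-2X/6-31G(d) and 17.8 kcal/mol at ωB97M-V/def2-TZVP. Taken against the geometry's own level, going from B3LYP-D3(BJ)/def2-SVP to B3LYP-D3(BJ)/6-31G(d)//B3LYP-D3(BJ)/def2-SVP, in electronic energy in the gas phase, lowers the barrier, counted from the separated molecules, by 2.1 kcal/mol. With the triple-zeta basis and the same functional, going from B3LYP-D3(BJ)/def2-SVP to B3LYP-D3(BJ)/def2-TZVP//B3LYP-D3(BJ)/def2-SVP, in electronic energy in the gas phase, raises the barrier, counted from the separated molecules, by 2.1 kcal/mol. For the remaining functional, going from B3LYP-D3(BJ)/def2-SVP to M06-2X/6-31G(d)//B3LYP-D3(BJ)/def2-SVP, in electronic energy in the gas phase, raises the barrier, counted from the separated molecules, by 1.9 kcal/mol.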